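`C=C[N:1]=[N+:4]=[N-:3].CCC[C:6]1=[CH:2]CCC1`

N1-C6 and N3-C2 are the two bonds that have to be made in `C=C[N:1]=[N+:4]=[N-:3].CCC[C:6]1=[CH:2]CCC1>>C=C[N:1]1[N:4]=[N:3][C@@H:2]2CCC[C@:6]12CCC`. C6-C2 drops to a single bond, and N1-N4 drops to a single bond. N4 and N3 are drawn doubly bonded on both sides of the arrow. The azide `C=C[N:1]=[N+:4]=[N-:3]` carries a vinyl group on N1, N3 is its terminal nitrogen and N4 the central one. The alkene `CCC[C:6]1=[CH:2]CCC1` is a five-membered carbon ring with a propyl group on one end of its double bond. That end is C6, and the other end, C2, carries a hydrogen. The drawing pairs N1 with C6 and N3 with C2. In the product `C=C[N:1]1[N:4]=[N:3][C@@H:2]2CCC[C@@:6]21CCC` the new ring closes through N1, N4, N3, C2 and C6, and N1 still bears the vinyl group. C2 and C6 are shared by the new ring and the old carbon ring.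

As drawn, from left to right, this step is a 1,3-dipolar cycloaddition of an azide to an alkene.

Three things stay open in these structures: where the transition state lies on the path, how high it stands, and what energy separates the two ends. Two conventions come first: unless the sentence names something else, read every energy as electronic energy at B3LYP-D3(BJ)/def2-SVP in the gas phase and every barrier as measured from the complex of the two partners. Bond orders are Wiberg bond orders in the IAO basis and charges are IAO charges.

The atoms to look at on the climb are N1 and C6, and N3 and C2. How far apart do they stand at a point on the way up, and what does the energy do there? At 25% of the stretch of the path in which the bonds change, the electronic energy at B3LYP-D3(BJ)/def2-SVP in the gas phase is 15.9 kcal/mol above the complex of the two partners, with N1-C6 at 2.36 Å (bond order 0.15), N3-C2 at 2.30 Å (0.20).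

Where does the transition state lie? The transition state is reached at 38% of the stretch of the path in which the bonds change.

Is that early or late, going by the bonds? Early or late is judged here by the bond orders: on average the two forming bonds have come 32% of their way at the transition state (early under 40%, late over 60%), which makes it early; the place on the way, in per cent of the stretch, is a second measure.

How high is the barrier at that point? In the calculation the climb comes out as a 17.2 kcal/mol barrier at B3LYP-D3(BJ)/def2-SVP in the gas phase, in electronic energy, above the complex of the two partners. Beside it stands a 22.6 kcal/mol barrier at ωB97M-V/def2-TZVP//B3LYP-D3(BJ)/def2-SVP in the gas phase, in electronic energy, above the complex of the two partners.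

The path has a single stage. Past the barrier, what do N1-C6 and N3-C2 look like near the close of the stretch in which the bonds change? At 96% of the stretch of the path in which the bonds change, the electronic energy at B3LYP-D3(BJ)/def2-SVP in the gas phase is 12.7 kcal/mol below the complex of the two partners, with N1-C6 at 1.68 Å (bond order 0.83), N3-C2 at 1.51 Å (0.96). From the point at 96% of that stretch the energy has 12.3 kcal/mol yet to fall to the minimum at the product end of the path. The calculation gives the step a reaction energy of -25.0 kcal/mol at B3LYP-D3(BJ)/def2-SVP in the gas phase, in electronic energy, between the minima at the two ends of the path.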